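The bonds to be made and broken stand in the drawn reaction: `CC(C)C[N+:5]([BH-:6](C)C)=[CH2:2]>>CC(C)C[N:5]([B:6](C)C)[CH3:2]`. The step drawn here, read from left to right, is a hydride shift from boron to carbon in the Lewis adduct of a borane and an imine. The step starts from the Lewis adduct of the borane and the imine, and the B-N bond stays; the saddle point and the path are computed here for that adduct alone, in the gas phase. H6-C2 forms, B6-H6 breaks, and C2-N5 drops to a single bond. In the reactant, N5 bears a formal positive charge and has three neighbours: the methylene carbon C2, joined to it by the double bond, the isobutyl group and B6. B6 bears the formal negative charge and has four neighbours: two methyl groups, N5 and H6. The two charges stand on bonded atoms, and the molecule as a whole is neutral. The product carries no formal charges and is an aminoborane. Its boron B6 has three neighbours. C2 is now a methyl group on N5, with the former H6 as one of its three hydrogens, and N5 has three single bonds. One level serves throughout, B3LYP-D3(BJ)/def2-SVP, and the energies are electronic; barriers are heights above the reactant at its lowest located minimum; the structures are the gas-phase ones throughout, and a solvent model is laid on them in single-point calculations. This step's barrier stands at 28.0 kcal/mol in the gas phase and at 30.5 kcal/mol in a conductor-like polarizable continuum model of acetonitrile; that makes a shift of +2.5 kcal/mol. Across the 108 steps counted in this class, the shift of the barrier has +2.7 kcal/mol as its median and +1.9 kcal/mol to +3.3 kcal/mol as the span of eight in ten; this step belongs to those counted and lies within that span. When a further step of the class is taken up, the estimate of the barrier in the conductor-like model of acetonitrile is the value in the gas phase plus 2.7 kcal/mol; that estimate has a margin of 0.8 kcal/mol (so far does the span reach from its median); the margin is as wide as the shift scatters in the class and says nothing of a model's accuracy. Carried out on this step, the rule gives 28.0 kcal/mol plus 2.7 kcal/mol, that is 30.7 kcal/mol; computed in the conductor-like model of acetonitrile, the barrier is 30.5 kcal/mol; the two lie 0.2 kcal/mol apart, inside the margin; had nothing been added, 2.5 kcal/mol would lie between the two.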